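We begin with the bonds, and for those you need the step as drawn: `C[C@@:3]1(c2ccoc2)[CH:7]=[CH:5][C:8]1=O>>C/[C:3](c1ccoc1)=[CH:7]\[CH:5]=[C:8]=O`. Read the two sides against each other. C8-C3 breaks. C8-C5 rises to a double bond, C7-C3 rises to a double bond, and C5-C7 drops to a single bond. As drawn, from left to right, this step is an electrocyclic ring opening of a cyclobutenone to a vinylketene.

What sits on the reacting atoms? C3 carries a methyl group and a furan ring, and C8 keeps its oxygen on both sides of the arrow. The ring that opens holds four atoms as drawn.

That leaves you with some open questions. How far has C8-C3 stretched at the saddle point? How far have the neighbouring bonds changed? Does charge gather at either end of the breaking bond? How high is the climb, and where does the step end?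

Take the stretch. The calculation has C8-C3 measuring 1.59 Å at the reactant end of the path, then C8-C3 measuring 2.13 Å at the transition state. Now for how far the bonds have changed, and here charges are IAO charges and bond orders are Wiberg bond orders in the IAO basis, at B3LYP-D3(BJ)/def2-SVP. At the saddle point you find a C8-C3 bond order of 0.38 at the transition state, and C8-C3 has made 60% of its change in bond order. What about the other three bonds? The optimised structure has a C8-C5 bond order of 1.32, a C7-C3 bond order of 1.25 and a C5-C7 bond order of 1.47. Where does that put the transition state between reactant and product? The saddle point is central, and the path runs in one stage.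

Next, the charges. The calculation places a charge of 0.37 e on C8 at the reactant end of the path and a charge of 0.38 e on C8 at the transition state. For the other end of the breaking bond, the pair is a charge of -0.01 e on C3 at the reactant end of the path and a charge of -0.06 e on C3 at the transition state.

Now you are ready for the energies, and for these the level is ωB97M-V/def2-TZVP//B3LYP-D3(BJ)/def2-SVP in the gas phase and the energies are given in enthalpy, unless something else is named; a barrier is counted from the minimum at the reactant end of the path. How high is the climb, then, and what does the choice of method do to it? The barrier in enthalpy above the minimum at the reactant end of the path in the gas phase, always with the saddle point and the minima on both sides as optimised at B3LYP-D3(BJ)/def2-SVP, comes to 21.1 kcal/mol at B3LYP-D3(BJ)/def2-SVP, 21.1 kcal/mol at B3LYP/6-31G(d), 24.0 kcal/mol at PBE0-D3(BJ)/def2-SVP, 26.0 kcal/mol at ωB97X-D/def2-TZVP and 26.1 kcal/mol at ωB97M-V/def2-TZVP. What happens if you surround the molecule with a continuum? At B3LYP-D3(BJ)/def2-SVP, in electronic energy, the SMD (solvation model based on density) continuum model of acetonitrile in place of the gas phase raises the barrier, counted from the reactant at its lowest located minimum, by 1.6 kcal/mol. And where does the step end? Back in the gas phase, you arrive at a -4.5 kcal/mol reaction energy at ωB97M-V/def2-TZVP//B3LYP-D3(BJ)/def2-SVP in the gas phase, in enthalpy, between the minima at the two ends of the path.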